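What does it take to get from the left side of this reaction to the right: `COC(=O)c1cccc([N:5]2[CH2:2][C:3]2(C#N)C#N)c1>>COC(=O)c1cccc([N+:5](=[CH2:2])[C-:3](C#N)C#N)c1`?

As drawn, from left to right, this step is a ring opening of an aziridine to an azomethine ylide.

I read the left side. It holds a three-membered ring with one nitrogen and two carbons. N5 is the nitrogen. C2 is a methylene end with two hydrogens. C3 has no hydrogen and carries two cyano groups. N5 also carries a benzene ring, and an ester group stands meta to the nitrogen on that ring.

Now the right side. The three-membered ring is gone. N5 has a formal positive charge, C3 has a formal negative charge, and the nitrogen stays bonded to both carbons. I can name the changes. C3-C2 breaks. N5-C2 rises to a double bond.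

That leaves me with open questions. How long is the breaking bond at the saddle point? How far have the two bonds come there? Does C3, with its two cyano groups, pick up electrons on the way? I need to fix my terms for bonds and charges. Bond orders are Wiberg bond orders in the IAO basis and charges are IAO charges, at B3LYP-D3(BJ)/def2-SVP.

I start with the distance. The optimised structures have C3-C2 at 1.52 Å at the reactant end of the path and C3-C2 at 2.01 Å at the transition state. This saddle point is a genuine one, with a single imaginary frequency of 469i cm-1.

Next, the bond orders. The calculation shows C3-C2 with a bond order of 0.51 at the transition state and N5-C2 with a bond order of 1.23. C3-C2 has covered 58% of the way to its product bond order. That places the saddle point on the path: this is a central transition state. Is anything hiding between the two ends? The path has a single stage.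

Now the charge question. I look at the carbon with the cyano groups. There I find C3 with a charge of 0.05 e at the reactant end of the path and C3 with a charge of -0.04 e at the transition state. I check the methylene end the same way, and it has C2 with a charge of -0.12 e at the reactant end of the path and C2 with a charge of -0.10 e at the transition state.

The geometry is settled, so I turn to the energy. Barriers are counted from the reactant at its lowest located minimum; unless something else is named they are given in electronic energy, in the gas phase, at ωB97M-V/def2-TZVP//B3LYP-D3(BJ)/def2-SVP. How high is the climb? The calculation arrives at a barrier of 32.8 kcal/mol in electronic energy above the reactant at its lowest located minimum at ωB97M-V/def2-TZVP//B3LYP-D3(BJ)/def2-SVP in the gas phase.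

Does a polar continuum change that climb? Going from the gas phase to the SMD (solvation model based on density) continuum model of acetonitrile at B3LYP-D3(BJ)/def2-SVP, in electronic energy, lowers the barrier, counted from the reactant at its lowest located minimum, by 1.9 kcal/mol.

One thing remains: where does the step end? For the two ends of the step I get a reaction energy in electronic energy between the separate, relaxed molecules of the two sides at ωB97M-V/def2-TZVP//B3LYP-D3(BJ)/def2-SVP in the gas phase that comes to 7.3 kcal/mol.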